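Let's begin with which groups sit on the reacting atoms in `C[C:1](C)=[S+:5][O-:4].C[C:9]#[C:2]c1cccc(F)c1>>C[C:1]1(C)[S:5][O:4][C:9](C)=[C:2]1c1cccc(F)c1`. C1 carries two methyl groups and a double bond to S5, and S5 carries O4, with a formal positive charge on sulfur and a formal negative charge on oxygen. Across the triple bond, C9 carries a methyl group and C2 carries a phenyl ring with fluorine in the meta position. As drawn, from left to right, this step is a 1,3-dipolar cycloaddition of a sulfine (a thiocarbonyl oxide) to an alkyne. Two new bonds are drawn: C1-C2 forms and O4-C9 forms. C1-S5 drops to a single bond. The product as drawn holds a ring of five atoms, with its double bond between C2 and C9, and it carries no formal charges.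

We take the saddle point and the minima on both sides as optimised at B3LYP-D3(BJ)/def2-SVP; every other level here is a single point on those geometries. At the saddle point, the reacting atoms form a ring of five atoms. How high is the barrier at each level? What reaction energy does each level give? And how far does each barrier stand from that of the geometry's own level?

Energies are given in electronic energy at B3LYP-D3(BJ)/def2-SVP in the gas phase, unless something else is named, and a barrier is counted from the separated molecules. Going through the levels by name, on the geometries optimised at B3LYP-D3(BJ)/def2-SVP, the saddle point's and those of the minima on both sides, the barrier in electronic energy above the separated molecules in the gas phase comes to 12.4 kcal/mol at B3LYP-D3(BJ)/def2-SVP, 23.6 kcal/mol at B3LYP/6-31G(d), 23.8 kcal/mol at B3LYP/def2-SVP, 19.9 kcal/mol at PBE0-D3(BJ)/def2-TZVP and 17.4 kcal/mol at ωB97X-D/def2-SVP.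

Now the step as a whole. At the geometry's own level, the calculation returns a reaction energy in electronic energy between the separate, relaxed molecules of the two sides at B3LYP-D3(BJ)/def2-SVP in the gas phase that comes to -55.9 kcal/mol. The next two levels bring a reaction energy in electronic energy between the separate, relaxed molecules of the two sides at B3LYP/6-31G(d)//B3LYP-D3(BJ)/def2-SVP in the gas phase that comes to -44.1 kcal/mol and a reaction energy in electronic energy between the separate, relaxed molecules of the two sides at B3LYP/def2-SVP//B3LYP-D3(BJ)/def2-SVP in the gas phase that comes to -44.9 kcal/mol. The remaining two levels bring a reaction energy in electronic energy between the separate, relaxed molecules of the two sides at PBE0-D3(BJ)/def2-TZVP//B3LYP-D3(BJ)/def2-SVP in the gas phase that comes to -46.2 kcal/mol and a reaction energy in electronic energy between the separate, relaxed molecules of the two sides at ωB97X-D/def2-SVP//B3LYP-D3(BJ)/def2-SVP in the gas phase that comes to -61.6 kcal/mol.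

We return to the barrier and set each level beside the geometry's own, in the same order. Set against B3LYP-D3(BJ)/def2-SVP, B3LYP/6-31G(d)//B3LYP-D3(BJ)/def2-SVP raises the barrier, counted from the separated molecules, by 11.2 kcal/mol, both in electronic energy in the gas phase. With the other basis set, set against B3LYP-D3(BJ)/def2-SVP, B3LYP/def2-SVP//B3LYP-D3(BJ)/def2-SVP raises the barrier, counted from the separated molecules, by 11.4 kcal/mol, both in electronic energy in the gas phase. Next on the board, set against B3LYP-D3(BJ)/def2-SVP, PBE0-D3(BJ)/def2-TZVP//B3LYP-D3(BJ)/def2-SVP raises the barrier, counted from the separated molecules, by 7.5 kcal/mol, both in electronic energy in the gas phase. And for the remaining level, set against B3LYP-D3(BJ)/def2-SVP, ωB97X-D/def2-SVP//B3LYP-D3(BJ)/def2-SVP raises the barrier, counted from the separated molecules, by 5.0 kcal/mol, both in electronic energy in the gas phase.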